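`[Rh+2:3]<-1<-2<-3<-4(<-[n:1]5c(-c6[cH:4]ccs6)nc(c(c5O)O)C(=O)Nc5ccc6ccccc6c5)([O:6]C(=[O:2])C)<-[cH]5[cH]1[cH]2[cH-]3[cH]54>>[Rh+2:3]1<-2<-3<-4<-5(<-[n:1]6c(-c7[c:4]1ccs7)nc(C(=O)Nc1ccc7ccccc7c1)c(c6O)O)(<-[O:6]=C(C)[OH:2])<-[cH-]1[cH]5[cH]2[cH]4[cH]13`

I start at the far end, at the naphthalene. One of its ring carbons carries an amide nitrogen, and the carbonyl carbon of that amide sits on a pyrimidine. I note the hydroxyl groups on the neighbouring pyrimidine carbons, then walk round the ring the other way. I pass the ring nitrogen with no label and reach the carbon that carries a thiophene. On that thiophene, C4 stands next to the carbon joined to the pyrimidine, and C4 carries H4. I step on to N1, and N1 lends electrons to Rh3. I have arrived at the metal. In the starting complex Rh3 bears cyclopentadienyl and acetate. The cyclopentadienyl ring lends electrons through all its carbons. O6 is the acetate oxygen on Rh3, and O2 is its partner, doubly bonded to the acetate carbon.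

Geometries and energies rest on the neural network potential OrbMol v2. The complex is a cation with one charge, taken without a counterion.

Now I read the other side of the step. The acetate has become acetic acid, with O6 on Rh3 and the former H4 on O2. C4 sits on Rh3, and a new ring runs from the metal through N1 and the carbons joining N1 to C4. By the drawing, Rh3-C4 and H4-O2 form, and C4-H4 breaks. The step is a carbon-hydrogen cleavage at rhodium in which a bound carboxylate takes the hydrogen.

The drawing leaves me some questions. How far from Rh3 does C4 stand before anything moves? Where is H4 at the top of the path? Does O6 keep its hold on the metal? Does the new ring keep its shape? What does the step cost?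

At the start C4 is within reach of Rh3, a contact that is not drawn. At the top Rh3-C4 reads 2.20 Å; it is 2.49 Å at the outset and 2.02 Å at the finish. C4-H4 moves from 1.08 Å at the outset to 1.26 Å at the top. At the top H4-O2 is 1.40 Å, at the finish 0.98 Å. The angle C4-H4-O2 is 169° at the top. Rh3-O6 is 2.06 Å at the top, against 2.03 Å at the outset and 2.14 Å at the finish. The angle O6-Rh3-C4 measures 99° at the top. At the top the angle N1-Rh3-C4 is 78°, at the finish 79°.

I turn to the energies. OrbMol v2 was fitted to ωB97M-V/def2-TZVPD; a small network taught at that level on like steps corrected its electronic energies. The start is the form with one carboxylate arm free, and the cost of getting there from the chelate is not counted. The measure is gas-phase electronic energy, from the starting minimum. The path passes through a saddle point 7.0 kcal/mol above the start. The path began from one starting conformer. The step ends 13.5 kcal/mol below its start. The electronic energies hold no zero-point energy, and a hydrogen moves in this step.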